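`CC(C)c1c(O)cc(O)[c:5]([cH:3]1)[C:7](=[O:2])[N:6]1[CH2:4]c2cccc(F)c2[CH2:1]1`
`[CH2:9]1SC[CH2:12][N:11]1[C:10](=[O:8])[c:13]1cn(c2c(c(N3CC4=CCCC[C@H]4C3)c(F)cc2[c:14]1=O)OC)C1CC1`

The moving part is the bond between a carbonyl carbon and a ring nitrogen, which appears as C7-N6 in `CC(C)c1c(O)cc(O)[c:5]([cH:3]1)[C:7](=[O:2])[N:6]1[CH2:4]c2cccc(F)c2[CH2:1]1`, case A, and as C10-N11 in `[CH2:9]1SC[CH2:12][N:11]1[C:10](=[O:8])[c:13]1cn(c2c(c(N3CC4=CCCC[C@H]4C3)c(F)cc2[c:14]1=O)OC)C1CC1`, case B. A neural network potential named OrbMol v2 supplied both geometries and energies. The drawings give the same frame at that bond: the nitrogen carries a ring methylene group on each side, and the carbonyl carbon carries a ring carbon. Each shows a rotation about the bond from carbon to nitrogen of a tertiary amide. They part in what lies around that frame. In case A, N6 sits in a ring fused to a fluorinated benzene, with C1 and C4 each bonded to that benzene, while C7 sits on C5 of a second benzene ring, between C3 and a carbon bearing a hydroxyl group. In case B, N11 sits in a ring that holds sulfur, with C9 bonded to the sulfur and C12 bonded to a further methylene, while C10 sits on C13, next to the ketone carbon C14 of a quinolone.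

About C7-N6, each methylene on N6 faces either O2 or C5, and the rotation exchanges those positions. C4 and C1 of case A trade places: C4 is on the side of O2 in the starting form, C1 in the final form. At the top of the barrier the torsion angle O2-C7-N6-C4 of case A comes to 62°; it is about -5° in the starting form and about 160° in the final form. The torsion angle O2-C7-N6-C1 of case A reads -62° at the top of the barrier, against about -160° in the starting form and about 5° in the final form. At the top of the barrier C4 and C1 of case A straddle the carbonyl plane and lean toward O2. C7-N6 of case A reads 1.43 Å at the top of the barrier, against 1.36 Å in the starting form and 1.36 Å in the final form. The sum of the three bond angles at N6 of case A moves from 356° through about 335° at the top of the barrier to 356°. In the starting form C7-O2 of case A is 1.24 Å, at the top of the barrier 1.23 Å, in the final form 1.24 Å. A turn about C5-C7 of case A comes with the motion. The tilt about C5-C7, counted from flat, of case A moves from about 30° through about 0° at the top of the barrier to about 30°. Counting starts at the starting minimum, in gas-phase electronic energy. The rotation in this drawing takes a climb of 11.6 kcal/mol to the saddle point for case A. Each barrier comes from one starting conformer only. End minus start of case A comes to 0.2 kcal/mol, and the two count as level. The potential imitates ωB97M-V/def2-TZVPD.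

The same reading applies to C9 and C12, which face either O8 or C13. C12 and C9 of case B trade places: C12 is on the side of O8 in the starting form, C9 in the final form. The torsion O8-C10-N11-C12 of case B goes from about -5° in the starting form to 57° at the top of the barrier and to about 165° in the final form. At the top of the barrier the torsion angle O8-C10-N11-C9 of case B comes to -66°; it is about -155° in the starting form and about 0° in the final form. At the top of the barrier both groups on N11 of case B lean toward O8, one on each face of the carbonyl plane. C10-N11 of case B goes from 1.36 Å in the starting form to 1.44 Å at the top of the barrier and to 1.35 Å in the final form. In the starting form the total of the bond angles around N11 of case B is 355°, at the top of the barrier about 335°, in the final form 359°. C10-C13 of case B is 1.50 Å in the starting form, 1.48 Å at the top of the barrier and 1.50 Å in the final form. C10-O8 of case B reads 1.21 Å at the top of the barrier, against 1.22 Å in the starting form and 1.23 Å in the final form. A turn about C13-C10 of case B comes with the motion. In the starting form the departure from flat about C13-C10 of case B is about 40°, at the top of the barrier about 35°, in the final form about 45°. The path involves a climb of 17.1 kcal/mol to the saddle point for case B and a barrier of 16.1 kcal/mol for the way back of case B. Counted from the start, the final form of case B is 1.0 kcal/mol higher. Each molecule has a single computed saddle point here, and others may exist.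

The two climbs now stand side by side. From case A to case B the barrier goes up by 5.5 kcal/mol. Around the axis the drawings carry the distinctions named at the outset: a benzene ring against a quinolone at the carbonyl carbon, and a fused ring against a sulfur ring at the nitrogen. These are different molecules, so a gap in barrier need not come from the axis alone.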